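Student: How high is the barrier for this step, and how far does that number differ from one level of theory to another?

Tutor: Let us begin with the ring of atoms in which the bonds change, and take it from the reaction as drawn: `C=C[C:5]#[N+:9][O-:4].COB(OC)[C:7]#[CH:6]>>C=C[c:5]1[n:9][o:4][cH:6][c:7]1B(OC)OC`. On the left, `C=C[C:5]#[N+:9][O-:4]` offers a chain of three atoms, C5, N9 and O4, with a vinyl group on C5. Its partner `[CH:6]#[C:7]B(OC)OC` offers two more atoms, C6 and C7, joined by a triple bond, and C7 carries the boron. Two new bonds join these five atoms: C5-C7 forms, and O4-C6 forms. At the saddle point the reacting atoms make a ring of five atoms. The step drawn here, read from left to right, is a 1,3-dipolar cycloaddition of a nitrile oxide to an alkyne.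

The saddle point and the minima on both sides were optimised at B3LYP-D3(BJ)/def2-SVP, and each other level below is a single point on those structures. Two questions now stand open. How high is the saddle point? And how far does its energy differ from level to level?

One note on the energies: what follows is electronic energy at B3LYP-D3(BJ)/def2-SVP in the gas phase, with each barrier counted from the separated molecules, wherever nothing else is named. For the climb to the saddle point, the calculation arrives at an 8.8 kcal/mol barrier above the separated molecules, in electronic energy at B3LYP-D3(BJ)/def2-SVP in the gas phase. Across the whole step, the balance is a reaction energy that comes to -76.6 kcal/mol between the separate, relaxed molecules of the two sides, in electronic energy at B3LYP-D3(BJ)/def2-SVP in the gas phase.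

Now keep the same functional and change the basis set. The climb comes out as a 7.1 kcal/mol barrier above the separated molecules, in electronic energy at B3LYP-D3(BJ)/6-31G(d)//B3LYP-D3(BJ)/def2-SVP in the gas phase. The whole step then stands at a reaction energy that comes to -79.7 kcal/mol between the separate, relaxed molecules of the two sides, in electronic energy at B3LYP-D3(BJ)/6-31G(d)//B3LYP-D3(BJ)/def2-SVP in the gas phase. Going from B3LYP-D3(BJ)/def2-SVP to B3LYP-D3(BJ)/6-31G(d)//B3LYP-D3(BJ)/def2-SVP, in electronic energy in the gas phase, lowers the barrier, counted from the separated molecules, by 1.7 kcal/mol.

The last level has another functional and another basis set. Here the climb is a 14.6 kcal/mol barrier above the separated molecules, in electronic energy at M06-2X/6-311+G(d,p)//B3LYP-D3(BJ)/def2-SVP in the gas phase. For the whole step we find a reaction energy that comes to -77.0 kcal/mol between the separate, relaxed molecules of the two sides, in electronic energy at M06-2X/6-311+G(d,p)//B3LYP-D3(BJ)/def2-SVP in the gas phase. Going from B3LYP-D3(BJ)/def2-SVP to M06-2X/6-311+G(d,p)//B3LYP-D3(BJ)/def2-SVP, in electronic energy in the gas phase, raises the barrier, counted from the separated molecules, by 5.8 kcal/mol.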